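Look at the reactant first, `C=[C:3]1[N:2]=[N:4][C:5](C)=[C:8]1C`, and put yourself in the place of somebody who has nothing but the drawing. The forecaster thought at once of a ring opening in which one sigma bond gives way and no new bond is made. The forecaster pictured the electrons of that bond flowing into the pi system around the ring.

What do the drawn structures show? A ring of five atoms holds two nitrogens joined to each other, N2 and N4, and three carbons, C3, C8 and C5. C3 carries a methylene group outside the ring, and C8 and C5 each carry a methyl group. In the product, `C=[C:3]=[C:8](C)[C:5](C)=[N+:4]=[N-:2]`, the chain is open. The bond C3-N2 breaks. C3 ends as the middle carbon of an allene, and C5 ends bonded to a diazo group made of N4 and N2.

How did the reasoning go on from there? The forecaster reasoned that C3 could take up the departing electron density at once, since it already carries the methylene group. It reasoned that the two methyl groups would help the developing allene and the new carbon-nitrogen double bond, so the climb should come down somewhat. The forecaster judged that an allene and a diazo group are both costly to make, so the barrier should still ask for ordinary heating and nothing beyond it. For the saddle point, the forecaster expected the cleavage and the electronic reorganisation to stand at about the midpoint. On that footing it guessed an intermediate stretch of the breaking bond, and it expected a transition state that would be neither early nor late.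

Now to the calculation, and you begin with geometry. At the saddle point the reacting atoms form a ring of five atoms, and the path runs in one stage. The vibration along the path appears as a single imaginary frequency of 502i cm-1. Where does the breaking bond start? The optimised reactant has C3-N2 measuring 1.43 Å at the reactant end of the path. At the top of the path you find C3-N2 measuring 2.25 Å at the transition state. On this distance, the forecast of 2.05 Å for C3-N2 was 0.20 Å too short.

How far has the bonding changed there? One convention comes with this question: bond orders are Wiberg bond orders in the IAO basis and charges are IAO charges, at B3LYP-D3(BJ)/def2-SVP. The saddle point shows C3-N2 with a bond order of 0.33 at the transition state, and C3-N2 has made 73% of its change in bond order. Around the rest of the ring the computed structure has N4-N2 with a bond order of 2.12, C3-C8 with a bond order of 1.55 and C5-C8 with a bond order of 1.25. The remaining bond of the set is C5-N4 with a bond order of 1.29. As for the place of the saddle point along the path, the blind forecast that the transition state would be central does not hold: the transition state is late.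

What remains is the height, and you need the convention for energies: energies are given in electronic energy at ωB97M-V/def2-TZVP//B3LYP-D3(BJ)/def2-SVP in the gas phase, unless something else is named, and a barrier is counted from the minimum at the reactant end of the path. Between its two ends the step has a reaction energy in electronic energy between the minima at the two ends of the path at ωB97M-V/def2-TZVP//B3LYP-D3(BJ)/def2-SVP in the gas phase that comes to 34.6 kcal/mol. For the climb itself the calculation finds a barrier in electronic energy above the minimum at the reactant end of the path at ωB97M-V/def2-TZVP//B3LYP-D3(BJ)/def2-SVP in the gas phase that comes to 53.5 kcal/mol. The blind forecast of 27.0 kcal/mol for the barrier in electronic energy above the minimum at the reactant end of the path at ωB97M-V/def2-TZVP//B3LYP-D3(BJ)/def2-SVP in the gas phase was 26.5 kcal/mol too low.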